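Which bonds have to be made, and which have to be broken? In `[CH:2]#[N+:1][CH2-:3].COc1ccccc1C[C:7]#[CH:6]>>COc1ccccc1C[C:7]1=[CH:6][CH:2]=[N:1][CH2:3]1` the new bonds are C2-C6 and C3-C7, and no pair of atoms bonded on the left is parted on the right. C6-C7 and N1-C2 are each drawn triple on the left and double on the right. C3 starts as the negatively charged methylene end on N1, and C2 starts as the carbon triply bonded to N1. C7 carries the methylene group that leads to the methoxyphenyl ring, and C6 carries a hydrogen. Joining C2 to C6 and C3 to C7 closes a five-membered ring through N1. As drawn, from left to right, this step is a 1,3-dipolar cycloaddition of a nitrile ylide to an alkyne.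

A drawing gives no cost, though. What has to be known is the height of the saddle point, and then how far that height depends on the level that reports it. The saddle point and the minima on both sides were optimised at B3LYP-D3(BJ)/def2-SVP, and each further level is a single point on those geometries. Unless the sentence names something else, read every energy as electronic energy at B3LYP-D3(BJ)/def2-SVP in the gas phase and every barrier as measured from the separated molecules.

How high is the saddle point at the geometry's own level? The calculation gives a barrier that comes to 6.1 kcal/mol above the separated molecules, in electronic energy at B3LYP-D3(BJ)/def2-SVP in the gas phase. And what does the whole step amount to? Here the two sides are separated by a -94.8 kcal/mol reaction energy between the separate, relaxed molecules of the two sides, in electronic energy at B3LYP-D3(BJ)/def2-SVP in the gas phase.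

Now the other levels, one name at a time, and the same two questions for each. What does B3LYP/def2-SVP report? This single point yields a barrier that comes to 13.2 kcal/mol above the separated molecules, in electronic energy at B3LYP/def2-SVP//B3LYP-D3(BJ)/def2-SVP in the gas phase. For the two sides it has a -88.3 kcal/mol reaction energy between the separate, relaxed molecules of the two sides, in electronic energy at B3LYP/def2-SVP//B3LYP-D3(BJ)/def2-SVP in the gas phase. From B3LYP-D3(BJ)/def2-SVP to B3LYP/def2-SVP//B3LYP-D3(BJ)/def2-SVP the barrier, counted from the separated molecules, rises by 7.1 kcal/mol; both barriers are in electronic energy in the gas phase.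

What happens on a change of basis set, at B3LYP/6-31G(d)? The computed height is a barrier that comes to 11.7 kcal/mol above the separated molecules, in electronic energy at B3LYP/6-31G(d)//B3LYP-D3(BJ)/def2-SVP in the gas phase. The two sides stand at a -92.3 kcal/mol reaction energy between the separate, relaxed molecules of the two sides, in electronic energy at B3LYP/6-31G(d)//B3LYP-D3(BJ)/def2-SVP in the gas phase. From B3LYP-D3(BJ)/def2-SVP to B3LYP/6-31G(d)//B3LYP-D3(BJ)/def2-SVP the barrier, counted from the separated molecules, rises by 5.6 kcal/mol; both barriers are in electronic energy in the gas phase.

Another functional name comes next, PBE0-D3(BJ)/def2-SVP. Its single point comes out as a barrier that comes to 5.1 kcal/mol above the separated molecules, in electronic energy at PBE0-D3(BJ)/def2-SVP//B3LYP-D3(BJ)/def2-SVP in the gas phase. Its figure for the step is a -105.4 kcal/mol reaction energy between the separate, relaxed molecules of the two sides, in electronic energy at PBE0-D3(BJ)/def2-SVP//B3LYP-D3(BJ)/def2-SVP in the gas phase. From B3LYP-D3(BJ)/def2-SVP to PBE0-D3(BJ)/def2-SVP//B3LYP-D3(BJ)/def2-SVP the barrier, counted from the separated molecules, moves by 1.0 kcal/mol: the two values count as about the same; both barriers are in electronic energy in the gas phase.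

And M06-2X/6-311+G(d,p), which also brings a basis set of its own? There the calculation has a barrier that comes to 8.0 kcal/mol above the separated molecules, in electronic energy at M06-2X/6-311+G(d,p)//B3LYP-D3(BJ)/def2-SVP in the gas phase. The step stands at a -94.7 kcal/mol reaction energy between the separate, relaxed molecules of the two sides, in electronic energy at M06-2X/6-311+G(d,p)//B3LYP-D3(BJ)/def2-SVP in the gas phase. From B3LYP-D3(BJ)/def2-SVP to M06-2X/6-311+G(d,p)//B3LYP-D3(BJ)/def2-SVP the barrier, counted from the separated molecules, rises by 1.9 kcal/mol; both barriers are in electronic energy in the gas phase.

One level remains to be asked, ωB97M-V/def2-TZVP. Its answer for the saddle point is a barrier that comes to 9.1 kcal/mol above the separated molecules, in electronic energy at ωB97M-V/def2-TZVP//B3LYP-D3(BJ)/def2-SVP in the gas phase. For the two sides it yields a -96.9 kcal/mol reaction energy between the separate, relaxed molecules of the two sides, in electronic energy at ωB97M-V/def2-TZVP//B3LYP-D3(BJ)/def2-SVP in the gas phase. From B3LYP-D3(BJ)/def2-SVP to ωB97M-V/def2-TZVP//B3LYP-D3(BJ)/def2-SVP the barrier, counted from the separated molecules, rises by 3.0 kcal/mol; both barriers are in electronic energy in the gas phase.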